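Which bonds change in `CC[C:7](=[CH2:9])[CH2:5][O:3][C:8](C)=[S:4]>>CC[C:7]([CH2:9][S:4][C:8](C)=[O:3])=[CH2:5]`, and how high is the barrier of this step?

S4-C9 has to be made and O3-C5 has to be broken. The step drawn here, read from left to right, is a concerted [3,3] rearrangement of an O-allylic thiono compound to the S-allylic thiolo compound. Read the reactant from its oxygen: O3 is bonded to the methylene carbon C5 and to C8, and C8 carries a methyl group and a double bond to S4. C5 is attached to C7, which bears an ethyl group and a double bond to the methylene end C9. C8-O3 rises to a double bond, leaving C8 with a carbonyl oxygen, its methyl group and S4. S4-C8 drops to a single bond. C5-C7 rises to a double bond, and C5 is the new methylene end. C7-C9 drops to a single bond, and C9 is now a methylene carbon on S4.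

The geometries come from B3LYP-D3(BJ)/def2-SVP; the barriers, electronic energies in the gas phase, count from the reactant at its lowest located minimum. This step's barrier reads 32.1 kcal/mol at B3LYP/def2-SVP and 29.3 kcal/mol at B3LYP-D3(BJ)/def2-SVP, a move by -2.8 kcal/mol. Among the 201 steps of its class computed alike the median move is -2.2 kcal/mol; between -3.5 kcal/mol and -1.0 kcal/mol lie eight of ten: this step lies inside that span. In eight of ten or more of these steps the class's median, added to the barrier at B3LYP/def2-SVP, gave the barrier at B3LYP-D3(BJ)/def2-SVP to within 1.3 kcal/mol: on a next step of the class computed alike allow for that much. This step's own barriers, 32.1 kcal/mol at B3LYP/def2-SVP and 29.3 kcal/mol at B3LYP-D3(BJ)/def2-SVP, differ by 2.8 kcal/mol; adding the median gives 29.9 kcal/mol and leaves 0.6 kcal/mol: within the allowance. This step is not among the 201 steps counted.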